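The step is drawn with its reacting atoms labelled: `COC[C@H:1]([C:4](C)=[O:7])[Si:2](C)(C)C>>COC/[CH:1]=[C:4](\C)[O:7][Si:2](C)(C)C`. The step drawn here, read from left to right, is a 1,3-shift of a silyl group from carbon to oxygen.

On the left, C1 is a stereocentre with four different partners: a hydrogen, a methoxymethyl group, the silicon Si2 with its three methyl groups, and the carbonyl carbon C4. C4 also bears a methyl group and is double-bonded to O7. The reactant is a ketone with a trimethylsilyl group on the carbon next to its carbonyl group. O7 has C4 as its one partner in this molecule. The molecule on the right is a silyl enol ether, in which O7 is bonded to two atoms, C4 and Si2, and C1 is bonded to a hydrogen, the methoxymethyl carbon and C4. Si2-O7 is the new bond of the product, and Si2-C1 is gone. C1-C4 rises to a double bond, and C4-O7 drops to a single bond. The stereocentre at C1 is lost. In its place the product has a double bond of defined geometry, with the methoxymethyl group cis to the methyl group on C4 and trans to O7. Neither molecule carries a formal charge, and neither contains a ring.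

The geometries come from B3LYP-D3(BJ)/def2-SVP and stay the same at both levels; the comparison is of electronic energies in the gas phase; by reaction energy is meant the difference between the reactant and the product, each at its lowest located minimum. At B3LYP-D3(BJ)/def2-SVP this step's reaction energy is -6.4 kcal/mol; at ωB97M-V/def2-TZVP it is -8.2 kcal/mol; the shift is -1.8 kcal/mol. For this class (203 counted steps), the shift has a median of -1.8 kcal/mol, eight of ten from -2.6 kcal/mol to -0.4 kcal/mol; among those counted, this step lies inside that span. Given a further step of the class, take 1.8 kcal/mol off its reaction energy at B3LYP-D3(BJ)/def2-SVP to estimate the one at ωB97M-V/def2-TZVP, with a margin of 1.4 kcal/mol, that span's farthest reach from its median; it is the shift's spread that the margin measures: how near either level comes to the true value is another matter. On this step -6.4 kcal/mol less 1.8 kcal/mol gives -8.2 kcal/mol, which is the value computed at ωB97M-V/def2-TZVP to the tenth.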